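Put yourself in the forecaster's place. It could see the two structures, the bonds that change, the level of theory, the medium and what was asked. It could not see a single number of the calculation.

What is there to see? Partner A is `C/[N+:7]([O-:2])=[N:6]/C(F)(F)F`, which bears O2, N6 and N7, and partner B is `[CH:1]#[C:3]C(C)=O`, which bears C1 and C3. In partner A, N7 carries the methyl group and O2, and N6 carries the trifluoromethyl group. N6 and N7 are drawn with a double bond between them, with a formal positive charge on N7 and a formal negative charge on O2. In partner B, C1 is the terminal carbon of the triple bond and C3 carries the acetyl group. Two bonds form, N6-C1 and O2-C3, and the product has a ring of five atoms: O2, N7, N6, C1 and C3. In that ring you find N6-N7 drawn as a single bond and C1-C3 drawn as a double bond.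

How would you reason from there? The forecaster pictured a cycloaddition with O2 and N6 as the two ends of a dipole. It reasoned that the trifluoromethyl group would pull density from N6 and that the charge on O2 would be stabilised by N7. The forecaster concluded that neither end would be a strong nucleophile. It argued that the acetyl group would make the alkyne a reasonable electrophile, but it thought that placing the oxygen on C3 would cost extra. The forecaster also expected an entropic penalty for joining two molecules into one. It concluded that all these costs would land in the barrier, and it guessed a figure for it.

What about the lengths? The forecaster reasoned that C1 would be the electrophilic end of the alkyne and that C3 would be shielded by the acetyl group. It expected N6-C1 to be the more advanced of the new bonds, and it guessed a length for each. And the look of the transition state? The forecaster assumed that both bonds would still be stretched and that pyramidalisation would be under way. It concluded that the transition state would be central.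

Now to the calculation, and a word on its energies: barriers are counted from the complex of the two partners; unless something else is named they are given in free energy (low modes after Grimme, 1 M), in the gas phase, at ωB97M-V/def2-TZVP//B3LYP-D3(BJ)/def2-SVP. What kind of path do you get? The path runs in one stage. Which pair of frontier orbitals lies closer? The gap from the HOMO of partner A to the LUMO of partner B at B3LYP-D3(BJ)/def2-SVP, 6.5 eV, is larger than the gap from the HOMO of partner B to the LUMO of partner A at B3LYP-D3(BJ)/def2-SVP, 5.0 eV.

What does it cost to bend the partners into the shape of the saddle point? The electronic distortion energy of partner A at B3LYP-D3(BJ)/def2-SVP in the gas phase, 23.9 kcal/mol, is larger than that of partner B, 9.2 kcal/mol. Against that stands an electronic interaction energy of -18.4 kcal/mol between the two distorted partners at the transition state at B3LYP-D3(BJ)/def2-SVP in the gas phase. The 23.9 kcal/mol of electronic energy to distort partner A, the 9.2 kcal/mol of electronic energy to distort partner B and the electronic interaction energy of -18.4 kcal/mol between them add up to the barrier of 14.7 kcal/mol in electronic energy above the separated molecules at B3LYP-D3(BJ)/def2-SVP in the gas phase.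

So how high is the climb from the complex? The calculation gives a barrier of 29.2 kcal/mol in free energy (low modes after Grimme, 1 M) above the complex of the two partners at ωB97M-V/def2-TZVP//B3LYP-D3(BJ)/def2-SVP in the gas phase. The blind forecast of 32.0 kcal/mol for the barrier in free energy (low modes after Grimme, 1 M) above the complex of the two partners at ωB97M-V/def2-TZVP//B3LYP-D3(BJ)/def2-SVP in the gas phase came out 2.8 kcal/mol too high. Past the saddle point comes a -31.9 kcal/mol reaction energy in free energy (low modes after Grimme, 1 M) between the minima at the two ends of the path at ωB97M-V/def2-TZVP//B3LYP-D3(BJ)/def2-SVP in the gas phase.

Turn now to the geometry. The optimised saddle point has N6-C1 at 1.98 Å at the transition state. The forecast of 2.15 Å for N6-C1 came out 0.17 Å too long. For the other new bond it has O2-C3 at 2.14 Å. The forecast of 2.30 Å for O2-C3 came out 0.16 Å too long. Set beside these you have N6-C1 at 1.43 Å at the product end of the path and O2-C3 at 1.37 Å.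

One convention before we go on: the bond orders are of Wiberg's kind, in the IAO basis, at B3LYP-D3(BJ)/def2-SVP. The two new bonds stand at N6-C1 with a bond order of 0.43 at the transition state and O2-C3 with a bond order of 0.31. In the bonds that were there from the start you find N6-N7 with a bond order of 1.27, C1-C3 with a bond order of 2.38 and N7-O2 with a bond order of 1.31. How far along is each new bond? N6-C1 has made 42% of its change in bond order, and O2-C3 has made 30% of its change in bond order. On average the two forming bonds stand at 36% of their change in bond order. And the position of the saddle point on the path? The blind forecast that the transition state would be central does not hold: the saddle point is early.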